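Two bonds have to change in `CCOc1cccc[c:4]1[N+:6]#[C-:5]>>CCOc1cccc[c:4]1[C:5]#[N:6]`: C4-C5 forms and C4-N6 breaks. As drawn, from left to right, this step is a rearrangement of an isocyanide to a nitrile. On the left stands a six-membered aromatic ring with an ethoxy group and an isocyano group on neighbouring ring carbons. C4 is the ring carbon that holds the isocyano group, and it holds that group through the nitrogen, N6. The ring carbon next to C4 bears the oxygen of the ethoxy group. N6 has two partners here, C4 and C5, and carries a formal positive charge. C5 is a terminal carbon with a formal negative charge, triple-bonded to N6, its one partner. On the right stands an aromatic nitrile, with a cyano group in the place of the isocyano group. C4-C5 is the new bond, and it joins the ring carbon to the carbon of the cyano group. C4-N6 is lost, which leaves N6 as the terminal atom, triple-bonded to C5, its one partner on this side. C5 has two partners on the right, C4 and N6. Neither C5 nor N6 carries a formal charge in the nitrile. By reaction energy is meant the difference between the reactant and the product, each at its lowest located minimum; one set of geometries, optimised at B3LYP-D3(BJ)/def2-SVP, serves both levels; the comparison is of electronic energies in the gas phase. At B3LYP-D3(BJ)/def2-SVP this step's reaction energy is -20.5 kcal/mol; at ωB97M-V/def2-TZVP it is -20.8 kcal/mol; the shift is -0.3 kcal/mol. In this class, with 192 steps counted, the shift has a median of -0.5 kcal/mol, eight of ten from -0.6 kcal/mol to -0.3 kcal/mol; this step is among those counted and lies at the upper end of that span. Given a further step of the class, the class's rule gives its reaction energy at ωB97M-V/def2-TZVP as the one at B3LYP-D3(BJ)/def2-SVP less 0.5 kcal/mol, give or take 0.2 kcal/mol (how far the span above reaches from its median); such a margin covers the move from one level to the other and says nothing of the error left at the second. Applied to this step, the rule turns -20.5 kcal/mol into -21.0 kcal/mol (less 0.5 kcal/mol); at ωB97M-V/def2-TZVP the calculation gives -20.8 kcal/mol, a gap of 0.2 kcal/mol, inside the margin.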